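Trust nothing yet but the drawing: `C[Si:5](C)(C)[O:1]/[CH:2]=[CH:6]\[C:8](C1OCCO1)=[O:4]>>C[Si:5](C)(C)[O:4]/[C:8](C1OCCO1)=[CH:6]\[CH:2]=[O:1]` On the left, the trimethylsilyl group sits on O1. O1 is bonded to C2, which carries one hydrogen, and C2 is double-bonded to C6. C6 is single-bonded to C8, and C8 holds the carbonyl oxygen O4 and the dioxolane ring. On the right, the same silyl group sits on O4, C8 still holds the dioxolane ring, and C2 ends as a carbonyl carbon with O1. The three carbons C2, C6 and C8 link the two oxygens.

Which bonds must change? O4-Si5 forms and O1-Si5 breaks. C8-C6 and C2-O1 each rise to a double bond, while O4-C8 and C6-C2 each drop to a single bond. As drawn, from left to right, this step is a 1,5-shift of a silyl group between the two oxygens of a silyl enol ether of a 1,3-dicarbonyl compound.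

A drawing carries no energy, and that leaves open questions. How high is the saddle point between these two structures? How do the two sides stand against each other? How far does each number differ from level to level? The saddle point and the minima on both sides were optimised at B3LYP-D3(BJ)/def2-SVP, and every other level here is a single point on those structures. Before any energy, the terms must be fixed: what follows is electronic energy at B3LYP-D3(BJ)/def2-SVP in the gas phase wherever nothing else is named, with each barrier counted from the reactant at its lowest located minimum.

So how high is the saddle point? On its own optimised structures, the calculation finds a barrier in electronic energy above the reactant at its lowest located minimum at B3LYP-D3(BJ)/def2-SVP in the gas phase that comes to 11.9 kcal/mol. A barrier always belongs to some level. The next single point brings a barrier in electronic energy above the reactant at its lowest located minimum at M06-2X/6-31G(d)//B3LYP-D3(BJ)/def2-SVP in the gas phase that comes to 12.4 kcal/mol. The remaining single point brings a barrier in electronic energy above the reactant at its lowest located minimum at ωB97X-D/def2-SVP//B3LYP-D3(BJ)/def2-SVP in the gas phase that comes to 12.6 kcal/mol.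

Now the two ends of the path, with the silyl group on O1 and then on O4. Their energy difference starts with a reaction energy in electronic energy between the separate, relaxed molecules of the two sides at B3LYP-D3(BJ)/def2-SVP in the gas phase that comes to -1.9 kcal/mol. The first single point has a reaction energy in electronic energy between the separate, relaxed molecules of the two sides at M06-2X/6-31G(d)//B3LYP-D3(BJ)/def2-SVP in the gas phase that comes to -1.5 kcal/mol. The second has a reaction energy in electronic energy between the separate, relaxed molecules of the two sides at ωB97X-D/def2-SVP//B3LYP-D3(BJ)/def2-SVP in the gas phase that comes to -1.9 kcal/mol.

What remains is the size of each shift of the barrier, taken in the same order. Set against B3LYP-D3(BJ)/def2-SVP, M06-2X/6-31G(d)//B3LYP-D3(BJ)/def2-SVP moves the barrier, counted from the reactant at its lowest located minimum, by 0.5 kcal/mol, which counts as about the same, both in electronic energy in the gas phase. Then, set against B3LYP-D3(BJ)/def2-SVP, ωB97X-D/def2-SVP//B3LYP-D3(BJ)/def2-SVP moves the barrier, counted from the reactant at its lowest located minimum, by 0.7 kcal/mol, which counts as about the same, both in electronic energy in the gas phase.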